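In `CC(=O)c1ccc[c:9]([O:1]/[C:7](C)=[N:6]/C)c1`, the ring carbon C9 carries the oxygen O1, both ring carbons next to C9 carry hydrogen, and an acetyl group stands meta to C9 on the same benzene ring. O1 links C9 to C7, and C7 carries a methyl group and a double bond to N6, which has a methyl group of its own. The product side is `CC(=O)c1ccc[c:9]([N:6](C)[C:7](C)=[O:1])c1`. As drawn, from left to right, this step is a Chapman rearrangement.

The starting molecule is an aryl imidate, and the product is an amide that also carries the ketone of the acetyl group. On the product side, C9-N6 is the new bond, tying the ring directly to the nitrogen. C9-O1 is gone, and C9 holds nitrogen where the starting molecule has oxygen. O1-C7 rises to a double bond, and C7-N6 drops to a single bond. O1 is now the carbonyl oxygen of the amide, bonded to C7 alone. N6 now carries three carbons: the ring carbon C9, C7 and its methyl group. C7 carries O1, N6 and its methyl group, and neither N6 nor C7 bears a hydrogen.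

Reaction energies are differences between the reactant and the product, each at its lowest located minimum; the two levels differ in how the energy is computed, not in the structures: the geometries are those of B3LYP-D3(BJ)/def2-SVP; the energies are electronic, in the gas phase. The reaction energy of this step is -18.1 kcal/mol at B3LYP/def2-SVP, -20.2 kcal/mol at B3LYP-D3(BJ)/def2-SVP; the shift is -2.1 kcal/mol. Among the 151 steps counted for this class, the shift has a median of -2.4 kcal/mol, eight of ten from -3.4 kcal/mol to -1.7 kcal/mol; this step is among those counted and lies inside that span. With a further step of this class in hand, the class's rule gives that step's reaction energy at B3LYP-D3(BJ)/def2-SVP as the one at B3LYP/def2-SVP less 2.4 kcal/mol, with a margin of 1.0 kcal/mol, that span's farthest reach from its median; the margin is on the shift between the two levels alone, not on how accurate either level is. This step by the rule: -18.1 kcal/mol less 2.4 kcal/mol comes to -20.5 kcal/mol, where B3LYP-D3(BJ)/def2-SVP gives -20.2 kcal/mol; the two values lie 0.3 kcal/mol apart, inside the margin.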